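I start with what the forecaster could see. It saw the structures, the bonds that change, the level and the medium. It saw no number of the calculation. The step as drawn is `C[Si](C)(C)O[C:8]1=[CH:2][CH2:7]O[CH2:5]1>>C[Si](C)(C)O[c:8]1[cH:2][cH:7]o[cH:5]1.[H][H]`. As drawn, from left to right, this step is a loss of dihydrogen from a five-membered ring (a 1,4-elimination across the ring).

I read the ring atom by atom. C8 carries the trimethylsilyloxy group and a double bond to C2. C2 joins C7, C7 joins the ring oxygen, the oxygen joins C5, and C5 closes back onto C8. C5 and C7 each carry two hydrogens, and each gives one up: H5 from C5, H7 from C7. So H7-C7 and C5-H5 break, and H7-H5 forms. C7-C2 and C8-C5 gain double-bond character in the new ring.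

Now the forecaster's line of thought. The forecaster reasoned that stretching two carbon-hydrogen bonds at once would be costly. It expected the growing H7-H5 bond and the stabilisation of the new ring to repay that cost only in part. The forecaster judged that the ring oxygen would weaken the neighbouring carbon-hydrogen bonds somewhat. It expected the silyloxy group to act as a mild donor, and it concluded that neither effect would remove the cost. The forecaster concluded that this balance should fix the height of the barrier.

C5 and C7 both sit next to the ring oxygen. The forecaster inferred that the two carbon-hydrogen bonds should stretch alike. It expected C5-H5 to be very slightly the longer one. The forecaster reasoned that the gain of the new ring would offset the loss of two carbon-hydrogen bonds. It concluded that the transition state should sit midway between reactant and product.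

I go to the calculation now, height first. Barriers are counted from the minimum at the reactant end of the path; unless something else is named they are given in electronic energy, in the gas phase, at ωB97X-D/def2-TZVP//B3LYP-D3(BJ)/def2-SVP. How high is the pass? With the saddle point and the minima on both sides kept as optimised at B3LYP-D3(BJ)/def2-SVP, the barrier in electronic energy above the minimum at the reactant end of the path in the gas phase comes to 52.8 kcal/mol at B3LYP-D3(BJ)/def2-SVP, 57.6 kcal/mol at B3LYP/6-31G(d), 56.1 kcal/mol at B3LYP-D3(BJ)/6-31G(d), 58.4 kcal/mol at M06-2X/6-31G(d) and 57.4 kcal/mol at ωB97X-D/def2-TZVP. The blind forecast of 47.0 kcal/mol for the barrier in electronic energy above the minimum at the reactant end of the path at ωB97X-D/def2-TZVP//B3LYP-D3(BJ)/def2-SVP in the gas phase came out 10.4 kcal/mol too low.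

I take the C7 side next. The reactant end has an H7-C7 distance of 1.11 Å at the reactant end of the path. The transition state has an H7-C7 distance of 1.52 Å at the transition state. The forecast of 1.48 Å for H7-C7 came out 0.04 Å too short, which counts as a hit.

Now the C5 side, with the same two stops. The reactant end shows a C5-H5 distance of 1.11 Å at the reactant end of the path, and the transition state shows a C5-H5 distance of 1.52 Å at the transition state. On this second bond, the forecast of 1.50 Å for C5-H5 came out 0.02 Å too short, which counts as a hit.

The pair of hydrogens comes next. The transition state holds an H7-H5 distance of 1.05 Å, and the path ends with an H7-H5 distance of 0.76 Å at the product end of the path.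

Lengths are done, so I move to the electrons. By bond order is meant the Wiberg bond order in the IAO basis, by charge the IAO charge, at B3LYP-D3(BJ)/def2-SVP. The transition state carries an H7-C7 bond order of 0.46 at the transition state and a C5-H5 bond order of 0.45, beside an H7-H5 bond order of 0.43. Inside the ring the same structure has a C7-C2 bond order of 1.24, a C8-C5 bond order of 1.19 and a C2-C8 bond order of 1.52.

I check the two departing hydrogens. The reactant end has H7 with a charge of 0.12 e at the reactant end of the path and H5 with a charge of 0.12 e. The transition state has H7 with a charge of -0.02 e at the transition state and H5 with a charge of 0.00 e.

I follow the two bonds to carbon along the path. Along the path C5-H5 and H7-C7 change together. The path runs in one stage.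

How far has each bond come? H7-C7 has covered 51% of the way to its product bond order at the transition state, and C5-H5 has covered 51% of the way to its product bond order. For the new bond, H7-H5 has covered 44% of the way to its product bond order. On average the three forming and breaking bonds stand at 49% of their change in bond order. The blind forecast that the transition state would be central holds: the transition state is central.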